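What happens to the bonds in the step `N#[C:5]/[CH:4]=[CH:1]\[O:9]O>>[CH:4]#[CH:1].N#[C:5][O:9]O`, and what margin belongs on its barrier? As drawn, the cyano group is bonded to C4 and the hydroperoxy group, attached through O9, is bonded to C1, and the two stand on the same side of the C1-C4 double bond. A class here gathers steps in which the same bonds change; in this step a carbon-oxygen bond forms, a carbon-carbon bond breaks, a carbon-oxygen bond breaks and a carbon-carbon double bond becomes a triple bond; its fellow members are steps that start from one molecule, from a public data set, recomputed here. The class takes in which changing bonds share an atom and leaves out all else in a structure; in size the members go up to 10 non-hydrogen atoms. The reactant `N#[C:5]/[CH:4]=[CH:1]\[O:9]O` is a single open-chain molecule, an alkene in which C1 and C4 each bear one hydrogen, C4 carries the nitrile carbon C5 and C1 carries the peroxide oxygen O9. The chain O9, C1, C4, C5 holds all four reacting atoms, and its ends, O9 and C5, are not bonded in the reactant. Two bonds break: C1-O9 is lost at one end of the double bond and C4-C5 at the other. One bond forms: O9-C5 joins the ends of the chain. At the saddle point the reacting atoms C1, C4, C5 and O9 form a ring of four atoms. Two molecules result. In `[CH:4]#[CH:1]`, C1 and C4 are joined by a triple bond and each bears one hydrogen. In `N#[C:5][O:9]O`, the new O9-C5 bond places the hydroperoxy group on the nitrile carbon, and C5 now bears nitrogen and O9. One level throughout, B3LYP-D3(BJ)/def2-SVP, gas phase, geometries and harmonic frequencies included; in this class one molecule passes through the saddle point; each barrier is taken from the minimum at the reactant end of the path. A barrier with zero-point energy is the electronic barrier plus the change in the energy that vibrations retain at absolute zero. This step's barrier goes from 98.1 kcal/mol in electronic energy to 94.9 kcal/mol with zero-point energy: by -3.2 kcal/mol. Among 78 steps of this class the correction runs from -4.2 kcal/mol to -2.4 kcal/mol in four cases of five, with -3.4 kcal/mol as its median; the step told here lies inside that range. Taking 3.4 kcal/mol off the electronic barrier of each of these steps gave the one with zero-point energy to within 1.0 kcal/mol in at least four cases in five: the margin to keep. Applied here the rule yields 94.7 kcal/mol, the calculation 94.9 kcal/mol; that leaves 0.2 kcal/mol, which is inside the margin.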